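How far does the barrier of this step depend on the kind of calculation, and what do I allow for on the next step like it?

Begin with the groups as drawn: in `COC[C:2](/[CH:4]=[CH:6]\[CH:3]=[CH:8]\C)=[C:9]=O>>COC[C:2]1=[CH:4][CH:6]=[CH:3][C@H:8](C)[C:9]1=O`, a methoxymethyl group sits on C2 and a methyl group sits on C8. As drawn, from left to right, this step is a six-electron ring closure of a dienylketene to a cyclohexa-2,4-dienone.

Take the reactant `C/[CH:8]=[CH:3]/[CH:6]=[CH:4]\[C:2](=[C:9]=O)COC` along its chain. C9 is the ketene carbon: it holds the oxygen by a double bond and is joined to C2 by a second double bond. C2 carries the methoxymethyl group and a single bond to C4. From C4 the chain runs through a double bond to C6, a single bond to C3 and a double bond to C8. C4, C6 and C3 each carry one hydrogen. C8 stands at the end of the diene part and carries one hydrogen and the methyl group. The two atoms that meet are C9 and C8, the ends of an open chain of six carbons. The reactant has no ring anywhere.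

One bond forms, C9-C8, and it closes the ring. Along the chain the others change order: C9-C2 drops to a single bond, C2-C4 rises to a double bond, C4-C6 drops to a single bond, C6-C3 rises to a double bond, and C3-C8 drops to a single bond. In the drawn structures no bond breaks. The product `COC[C:2]1=[CH:4][CH:6]=[CH:3][C@H:8](C)[C:9]1=O` has a six-membered carbon ring with a ketone at C9, and C8 is now a ring carbon that bears its hydrogen and the methyl group beside that ketone.

Geometries from B3LYP-D3(BJ)/def2-SVP; on them electronic energies in the gas phase, barriers from the reactant at its lowest located minimum. -0.6 kcal/mol: by so much this step's barrier moves from M06-2X/def2-TZVP, 11.3 kcal/mol, to ωB97M-V/def2-TZVP, 10.7 kcal/mol. That move has a median of -0.7 kcal/mol in its class (83 steps computed alike) and runs from -1.1 kcal/mol to -0.4 kcal/mol in eight of ten: this step lies inside that span. What to allow for on a next step of this class computed alike: 0.4 kcal/mol around the barrier at M06-2X/def2-TZVP with the class's median added, as in eight of ten or more of these steps. On this step itself 11.3 kcal/mol with the median added gives 10.6 kcal/mol, 0.1 kcal/mol from the 10.7 kcal/mol at ωB97M-V/def2-TZVP: within that allowance; taken as it is, the barrier at M06-2X/def2-TZVP misses that at ωB97M-V/def2-TZVP by 0.6 kcal/mol; this step is one of the 83 steps counted.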